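`C[C:4]#[N+:3][S-:5].COC(=O)O[CH:7]=[C:8](C)C>>COC(=O)O[C@@H:7]1[C:4](C)=[N:3][S:5][C:8]1(C)C`

`[CH:4]#[N+:3][S-:5].COC(=O)O[CH:7]=[C:8](C)C>>COC(=O)O[C@@H:7]1[CH:4]=[N:3][S:5][C:8]1(C)C`

Read from left to right, both reactions drawn here are of one class: each is a 1,3-dipolar cycloaddition of a nitrile sulfide to an alkene.

The single change between the two structures sits on C4 of the nitrile sulfide: the methyl member has a methyl group there, the hydrogen member a hydrogen. Everything else in the drawings is shared, so what I note on the atoms goes for both. The nitrile sulfide is the chain C4-N3-S5, with a triple bond C4-N3, a positive formal charge on N3 and a negative one on S5. Its partner is one and the same alkene: C7 carries a hydrogen and the oxygen of a methyl carbonate group, and C8 carries two methyl groups. Two bonds form, C4-C7 and S5-C8, and no bond is drawn as breaking. C7-C8 drops to a single bond. C4-N3 is drawn as a double bond in the products. The varied group stands directly on C4, an atom that gains one of the new bonds. Each product is a five-membered ring of C4, N3, S5, C8 and C7, with sulfur bonded to nitrogen. In that ring C8 keeps its two methyl groups, C7 keeps the carbonate and is drawn as a stereocentre, and C4 keeps the varied group.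

At 1.0 kcal/mol or less a gap counts as too close to call; each structure is the one optimised at B3LYP-D3(BJ)/def2-SVP, whatever the level of its energy; the numbers compared are electronic energies in the gas phase; the two barriers have one kind of zero: the separated molecules. For the methyl member the barrier at B3LYP/def2-SVP is 18.2 kcal/mol, for the hydrogen member it is 14.9 kcal/mol: the two lie 3.3 kcal/mol apart, and the hydrogen member has the lower barrier. The barriers at B3LYP-D3(BJ)/def2-SVP are 8.1 kcal/mol for the methyl member and 6.6 kcal/mol for the hydrogen member: the two lie 1.5 kcal/mol apart, and the hydrogen member has the lower barrier. Going from B3LYP/def2-SVP to B3LYP-D3(BJ)/def2-SVP, the barrier of the methyl member moves by -10.1 kcal/mol, that of the hydrogen member by -8.3 kcal/mol; the hydrogen member's barrier less the methyl member's makes a gap of -3.3 kcal/mol before the change and of -1.5 kcal/mol after, a move of 1.8 kcal/mol. For the 522 pairs counted in this class, which 364 reactions make up, by size, the median move is 9.3 kcal/mol for a barrier and 0.6 kcal/mol for a gap, and eight gaps of ten move by 1.8 kcal/mol or less; among the 317 pairs with a called gap at B3LYP/def2-SVP the order is the same at B3LYP-D3(BJ)/def2-SVP for 227, the other way round for 8 and too close to call for 82; this pair is one of those counted. When a further pair of the class is taken up, take the gap at B3LYP/def2-SVP as the estimate of the gap at B3LYP-D3(BJ)/def2-SVP, usually to within 1.8 kcal/mol; a single barrier is another matter: its median move, 9.3 kcal/mol, is at least twice the gap's, 0.6 kcal/mol; how true either level is lies outside these numbers. This pair's gap moves by 1.8 kcal/mol, within the 1.8 kcal/mol that eight of ten keep; the order of the two holds, with the hydrogen member the lower at B3LYP/def2-SVP as at B3LYP-D3(BJ)/def2-SVP.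

How often such an estimate holds was counted on some computed cases of the class; for further cases it may hold less often.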